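A forecaster working blind has the two structures and the bonds that change in front of it, and no number from any calculation. The reaction as drawn is `C1COC(/[C:7](=[CH:5]\COC[CH:6]=[CH2:4])[CH:1]=[CH2:3])O1>>C1COC([C:7]2=[CH:1][CH2:3][CH2:4][C@H:6]3COC[C@H:5]32)O1`. The step drawn here, read from left to right, is an intramolecular Diels-Alder reaction.

The reactant holds a five-membered cyclic acetal with two oxygen atoms. The acetal carbon is bonded to C7. C7 carries a double bond to C5 and a single bond to C1, and C1 carries a double bond to C3. C3, C1, C7 and C5 make up the diene. From C5 a tether of three atoms, a methylene group, an oxygen atom and a second methylene group, runs to C6, and C6 carries a double bond to the terminal carbon C4. Two bonds form, C5-C6 and C3-C4. In the drawn product C7-C1 rises to a double bond, while C5-C7, C1-C3 and C6-C4 drop to single bonds. The acetal stays on C7. The drawn product holds a five-membered ring with the oxygen atom in it, fused to a six-membered carbocycle.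

The forecaster reasoned that neither partner was electronically activated. The forecaster judged that the acetal would be essentially neutral and that the allylic oxygen would exert only a weak inductive pull on the terminal alkene. The forecaster expected the barrier to be set mostly by the loss of conjugation and by the demands of the tether. That cost should be partly offset by the partners being linked already. The tether should force C5 and C6 into proximity as the ring closes through it, so C5-C6 should be the more advanced bond and somewhat shorter at the transition state. The distal bond C3-C4 should lag, since it would join two terminal methylene carbons, and it should be noticeably longer. With no strong electronic bias, bond formation should be intermediate in extent, so the transition state should be central rather than early or late.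

Now the energies: what follows is electronic energy at ωB97M-V/def2-TZVP on geometries from B3LYP-D3(BJ)/def2-SVP in the gas phase wherever nothing else is named, with each barrier counted from the minimum at the reactant end of the path. For this step the calculation gives a 20.2 kcal/mol barrier in electronic energy above the minimum at the reactant end of the path at ωB97M-V/def2-TZVP//B3LYP-D3(BJ)/def2-SVP in the gas phase. The blind forecast of 27.0 kcal/mol for the barrier in electronic energy above the minimum at the reactant end of the path at ωB97M-V/def2-TZVP//B3LYP-D3(BJ)/def2-SVP in the gas phase was 6.8 kcal/mol too high. For the step as a whole, the computed value is a -43.6 kcal/mol reaction energy in electronic energy between the minima at the two ends of the path at ωB97M-V/def2-TZVP//B3LYP-D3(BJ)/def2-SVP in the gas phase.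

The optimised transition state carries a single imaginary frequency of 435i cm-1, and the path has a single stage. The two rings meet at C5-C6, and the ring fusion at this saddle point is cis. The geometry of the two new bonds comes next. The tethered pair of carbons appears with a C5-C6 distance of 2.26 Å at the transition state. The forecast of 2.14 Å for C5-C6 was 0.12 Å too short, which counts as a hit. For the distal bond the optimised structure shows a C3-C4 distance of 2.32 Å. The forecast of 2.32 Å for C3-C4 was exactly right, which counts as a hit. C3-C4 at the transition state, 2.32 Å, is longer than C5-C6, 2.26 Å. The new bonds finish with a C5-C6 distance of 1.56 Å at the product end of the path and a C3-C4 distance of 1.54 Å.

How far have the bonds come by the saddle point? A convention is needed here: by bond order is meant the Wiberg bond order in the IAO basis, by charge the IAO charge, at B3LYP-D3(BJ)/def2-SVP. The two forming bonds appear as C5-C6 with a bond order of 0.30 at the transition state and C3-C4 with a bond order of 0.33. Three bonds drawn double in the reactant stand at C5-C7 with a bond order of 1.48, C1-C3 with a bond order of 1.55 and C6-C4 with a bond order of 1.57. The central link of the diene appears as C7-C1 with a bond order of 1.33.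

The charges on the four carbons that join up come in pairs. At one diene terminus the calculation goes from a charge of -0.28 e on C3 at the reactant end of the path to a charge of -0.26 e on C3 at the transition state. Its partner in the distal bond has a charge of -0.29 e on C4 at the reactant end of the path and a charge of -0.27 e on C4 at the transition state. At the tethered diene terminus the pair is a charge of -0.15 e on C5 at the reactant end of the path and a charge of -0.13 e on C5 at the transition state. The remaining alkene carbon has a charge of -0.14 e on C6 at the reactant end of the path and a charge of -0.15 e on C6 at the transition state.

The computed structure has a synchronicity of 0.97 at the transition state. Along the path C3-C4 and C5-C6 change together, and C3-C4 and C5-C6 are about equally far along at the transition state. Of the stretching of the two forming bonds in the imaginary mode, C5-C6 makes up 41%. C5-C6 has covered 31% of the way to its product bond order at the transition state, and C3-C4 has covered 33% of the way to its product bond order. On average the two forming bonds stand at 32% of their change in bond order. The blind forecast that the transition state would be central does not hold: this is an early transition state.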